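Question: for `C/[C:1](N)=[N:5]\[CH2:2]O>>C[C:1](=[NH2+])[NH:5][CH-:2]O`, where along the path does the transition state lie, how high is it, and how do the bonds to the migrating hydrogen change?

Start with what the drawing shows. In the reactant `C/[C:1](N)=[N:5]\[CH2:2]O`, C1 carries a methyl group and an amino group and is drawn with a double bond to N5. N5 is joined directly to C2, and C2 bears a hydroxyl group and the hydrogen H2. H2 therefore moves between two atoms that are themselves bonded to each other. C2-H2 breaks and N5-H2 forms. In the product `C[C:1](=[NH2+])[NH:5][CH-:2]O`, the formal negative charge sits on C2 and the formal positive charge on the nitrogen that was the amino group, now drawn with a double bond to C1, while C1-N5 drops to a single bond. The molecule stays in one piece throughout, and the methyl and hydroxyl groups remain where they were.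

What would one expect from these structures alone? The forecaster reasoned that a product with separated charges and no surroundings to steady them should lie at very high energy. It reasoned that C2 should give up its hydrogen unwillingly, on the mistaken premise that the neighbouring oxygen and nitrogen could offer the negative charge nowhere to spread; the product is in fact an azomethine ylide, in which that charge can spread through N5 to C1. The forecaster judged that the cramped geometry of the transfer would add further cost, so a very high barrier was expected. The forecaster concluded that the transition state should be late. It thought that C2-H2 would have to be largely broken before nitrogen could profit from the new bond, so C2-H2 was expected to change before N5-H2. With a single hydrogen moving and no intermediate, the path was expected to run in one stage.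

Now the path itself, from the reactant end. Two conventions come in at this point: by bond order is meant the Wiberg bond order in the IAO basis, and unless something else is named, an energy here is an electronic energy at B3LYP-D3(BJ)/def2-SVP in the gas phase, and a barrier is counted from the minimum at the reactant end of the path.

The place to look is H2 between its two partners. 48% into the stretch of the path in which the bonds change, the electronic energy at B3LYP-D3(BJ)/def2-SVP in the gas phase stands at 77.3 kcal/mol above the minimum at the reactant end of the path; N5-H2 is 1.21 Å long (bond order 0.41), C2-H2 is 1.38 Å long (0.47).

Next, the summit of the profile. The transition state comes at 63% of the stretch of the path in which the bonds change. Regarding that position, the blind forecast that the transition state would be late holds: judged by how far the bond changes have come, the transition state is late.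

Beyond the summit the same two distances are again the thing to watch. 78% into the stretch of the path in which the bonds change, the electronic energy at B3LYP-D3(BJ)/def2-SVP in the gas phase stands at 78.1 kcal/mol above the minimum at the reactant end of the path; N5-H2 is 1.08 Å long (bond order 0.71), C2-H2 is 1.59 Å long (0.16).

The midpoints of the two changes can be set side by side: C2-H2 reaches half of its change at 49% of the stretch of the path in which the bonds change, and N5-H2 reaches half of its change at 51% of that stretch. As for the sequence, the blind forecast that C2-H2 would change before N5-H2 along the path stays open: the calculation does not settle it. The forecast that the path would run in one stage holds: along the path the bonds change in one stage.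

That leaves the height. The top of the path corresponds to an 80.2 kcal/mol barrier in electronic energy above the minimum at the reactant end of the path at B3LYP-D3(BJ)/def2-SVP in the gas phase. A single-point energy on the same geometries yields an 86.0 kcal/mol barrier in electronic energy above the minimum at the reactant end of the path at ωB97M-V/def2-TZVP//B3LYP-D3(BJ)/def2-SVP in the gas phase. On the height, the blind forecast of 62.0 kcal/mol for the barrier in electronic energy above the minimum at the reactant end of the path at B3LYP-D3(BJ)/def2-SVP in the gas phase lies 18.2 kcal/mol under the calculated value.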